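The forecaster thought first of the ring and of what the step would cost it. The step as drawn is `C(NO)(=O)[C@@H](Cc1ccccc1)S(c1[cH:1][cH:4][c:3](OC)cc1)(=O)=O.[CH3:7]>>C([C@@H](S(=O)(=O)C1[CH:1][C@@H:4]([C:3](OC)=CC=1)[CH3:7])C(=O)NO)c1ccccc1`. In kind, the step is an attack of a small carbon radical on a ring carbon of a six-membered aromatic ring.

Which bonds change? The methyl carbon C7 bonds to C4, a ring carbon that carries hydrogen and stands between C1 and C3. C3 bears the methoxy group. C4-C7 is the one new bond, and C4-C1 and C3-C4 each drop to a single bond.

How high should the barrier be? The forecaster reasoned that the ring would lose its aromatic character as the new bond formed, and it expected a real electronic barrier for that. It expected the strength of the new bond and the spread of the radical over C3, C1 and the ring carbon para to C4 to keep that barrier in check. The forecaster thought the methyl radical close to neutral in polarity, so the methoxy donation should neither help nor hurt much. The forecaster reasoned that the sulfonyl group would have a small effect because it would stand meta to C4. The benzyl and hydroxamic acid groups should play no direct part. The forecaster argued that bringing two separate species together should cost translational and rotational entropy, and it reasoned that this cost would come on top of the electronic barrier.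

How long should the forming bond be at the saddle point? The forecaster expected an exothermic addition to have an early transition state. It reasoned that C4-C7 would be long there.

Now the calculation. The scale is gas-phase free energy (298 K, 1 atm, low modes after Grimme), from the separate molecules. Behind energies and coordinates stands a neural network potential, OrbMol v2.

The addition of the methyl radical to the substrate faces a barrier of 19.8 kcal/mol. The blind forecast of 18.0 kcal/mol for the barrier came out 1.8 kcal/mol too low. The path was traced from a single initial conformer.

What does the step yield in energy? The two sides differ by a -2.1 kcal/mol reaction energy, between the isolated, relaxed molecules of both sides.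

How far do the ring bonds change? One of them shows a C4-C1 separation of 1.39 Å at the path's reactant end, C4-C1 measuring 1.41 Å at the transition state and C4-C1 measuring 1.50 Å in the path's last minimum. The other shows C3-C4 of length 1.39 Å in the path's first minimum, C3-C4 measuring 1.42 Å at the saddle and C3-C4 measuring 1.50 Å in the path's last minimum.

And the new bond? The product carries C4-C7 of length 1.55 Å in the path's last minimum. The transition state has C4-C7 measuring 2.16 Å in the transition structure. The guess of 2.30 Å for C4-C7 ended up 0.14 Å too long. The potential stands in for ωB97M-V/def2-TZVPD. A fit to DFT on steps of this kind raised the energy of the separated reactants by four tenths of a kcal/mol.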